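Start with the drawing in front of you: `C/[CH:1]=[CH:9]/[CH2:8][CH2:7]/[CH:2]=[CH:5]/c1ccc(O)cc1`. What sits on the atoms that will react? C1 carries a methyl group and is double-bonded to C9. C5 carries the para-hydroxyphenyl ring and is double-bonded to C2. Both double bonds are drawn trans. Between them you find two methylene carbons, C8 and C7, joined to each other by a single bond. The hydroxyl group stands on the aryl ring, para to the point where C5 is attached.

Now walk along the chain from C1: C9, C8, C7, C2, C5. That makes six carbons, with a double bond at each end of the stretch. Join C1 to C5 and a ring of six atoms closes.

Here is the change as drawn for the chair path: `C/[CH:1]=[CH:9]/[CH2:8][CH2:7]/[CH:2]=[CH:5]/c1ccc(O)cc1>>C[C@H:1]([CH:9]=[CH2:8])[C@H:5](c1ccc(O)cc1)[CH:2]=[CH2:7]`. C1-C5 forms and C8-C7 breaks. C1-C9 drops to a single bond, C2-C5 drops to a single bond, C9-C8 rises to a double bond, and C7-C2 rises to a double bond. What have you got at the end? C1 now holds the methyl group and a vinyl group, and its new neighbour C5 holds the aryl ring and a vinyl group.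

So where is the fork? The boat path, `C/[CH:1]=[CH:9]/[CH2:8][CH2:7]/[CH:2]=[CH:5]/c1ccc(O)cc1>>C[C@@H:1]([CH:9]=[CH2:8])[C@H:5](c1ccc(O)cc1)[CH:2]=[CH2:7]`, makes and breaks the very same bonds. The two paths go by their shape words. At the saddle point, the six atoms of the ring lie roughly as in the chair form of cyclohexane on one path and roughly as in the boat form on the other. The products, `[CH2:8]=[CH:9][C@@H:1](C)[C@@H:5]([CH:2]=[CH2:7])c1ccc(O)cc1` from the chair path and `[CH2:8]=[CH:9][C@H:1](C)[C@@H:5]([CH:2]=[CH2:7])c1ccc(O)cc1` from the boat path, differ in the configuration at C1.

What can you reason from the structures alone? The forecaster reasoned that the boat would bring the methyl group on C1 and the aryl group on C5 up against each other. It reasoned that in the chair these two groups would stay apart. The forecaster thought that the aryl group would lie flat in the chair and away from the methyl group. The forecaster reasoned that no ring and no bridge would force a boat here. It judged that the remote hydroxyl group would affect both paths equally. The forecaster expected that the chair path would have the lower barrier, and it expected a gap of the size met in open-chain cases of this kind, perhaps enlarged by the aryl and methyl groups in the boat.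

Energies are given in electronic energy at ωB97M-V/def2-TZVP//B3LYP-D3(BJ)/def2-SVP in the gas phase and a barrier is counted from the reactant at its lowest located minimum, unless something else is named. The blind forecast that the chair path would have the lower barrier holds: the barrier in electronic energy above the reactant at its lowest located minimum at ωB97M-V/def2-TZVP//B3LYP-D3(BJ)/def2-SVP in the gas phase on the boat path, 47.9 kcal/mol, is higher than that on the chair path, 39.5 kcal/mol. As for the size of the gap, the blind forecast of 6.0 kcal/mol for the gap by which the chair path would lie below the other, both barriers taken in electronic energy above the reactant at its lowest located minimum at ωB97M-V/def2-TZVP//B3LYP-D3(BJ)/def2-SVP in the gas phase, came out 2.4 kcal/mol too small.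

In the calculation, the barrier in electronic energy above the reactant at its lowest located minimum at ωB97M-V/def2-TZVP//B3LYP-D3(BJ)/def2-SVP in the gas phase of the chair path lies 8.4 kcal/mol below that of the boat path. The chair path is favoured over the boat path, of the paths computed. Now look at the energies from the optimisation of the structures: the barrier in electronic energy above the reactant at its lowest located minimum at B3LYP-D3(BJ)/def2-SVP in the gas phase on the chair path, 34.1 kcal/mol, is lower than that on the boat path, 39.8 kcal/mol.

And the products? The reaction energy in electronic energy between the reactant and the product, each at its lowest located minimum at ωB97M-V/def2-TZVP//B3LYP-D3(BJ)/def2-SVP in the gas phase on the boat path, 5.4 kcal/mol, and that on the chair path, 4.9 kcal/mol, are about the same.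

Turn next to the saddle points themselves. Bond orders are Wiberg bond orders in the IAO basis and charges are IAO charges, at B3LYP-D3(BJ)/def2-SVP. What about the charges on the reacting carbons? The two paths are about the same in the charge on C1, the charge on C8, the charge on C7 and the charge on C5, all at the transition state.

What differs, then? Take the forming bond: C1-C5 at the chair transition state, 2.16 Å, is shorter than that bond at the boat transition state, 2.34 Å. Now the breaking bond: C8-C7 at the boat transition state, 2.43 Å, is longer than that bond at the chair transition state, 2.26 Å.

How far has each path come along its way? The transition state is central in both paths. Within the boat path you can set one bond against the other: at the boat transition state, C8-C7 is further along than C1-C5.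

Does the C1-C5 distance at the transition state go along with the barrier in this pair?

In this pair the lower barrier in electronic energy above the reactant at its lowest located minimum at ωB97M-V/def2-TZVP//B3LYP-D3(BJ)/def2-SVP in the gas phase goes with the shorter C1-C5 distance at the transition state.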